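In `C[C:6](O)=[O:1].[H]/N=[CH:5]/[NH2:4]>>[H]/N=[CH:5]/[O:1][C:6](C)(O)[NH2:4]` the bonds to be made are C6-N4 and O1-C5, the bond to be broken is N4-C5, and C6-O1 drops to a single bond. Sorted by what happens to the bonds, this step stands with steps that start from two molecules, from a public data set, recomputed at one level, in which likewise a carbon-nitrogen bond forms, a carbon-oxygen bond forms, a carbon-nitrogen bond breaks and a carbon-oxygen double bond becomes a single bond. For the class it counts which bonds change and which of them share an atom, nothing else in the molecules; no member has more than 10 non-hydrogen atoms.

One molecule is acetic acid, `C[C:6](O)=[O:1]`. Its carboxyl carbon C6 bears a methyl group, a hydroxyl group and the carbonyl oxygen O1, which is joined to C6 by a double bond. The other molecule is formamidine, `[H]/N=[CH:5]/[NH2:4]`. Its carbon C5 bears one hydrogen, a single bond to the amino nitrogen N4 and a double bond to an imine nitrogen that carries one hydrogen of its own. N4 carries two hydrogens. Both molecules are neutral as drawn. Of the two new bonds, one ties the amino nitrogen of formamidine to the carboxyl carbon of the acid, and the other ties the carbonyl oxygen of the acid to the central carbon of formamidine. At the saddle point the reacting atoms C6, N4, C5 and O1 form a ring of four atoms. The two molecules end as one product, `[H]/N=[CH:5]/[O:1][C:6](C)(O)[NH2:4]`, a neutral molecule in which O1 is a bridging oxygen between C5 and C6. C6 now bears four single bonds, one of them to the amino group, and C5 now bears O1 in place of N4.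

In this class two molecules meet at the saddle point; level, geometries and harmonic frequencies: B3LYP-D3(BJ)/def2-SVP; ideal gases, 298.15 K, 1 atm each; barriers count from the separated molecules. To reach a free energy of activation the electronic barrier is corrected for zero-point energy, for thermal enthalpy and, through minus the temperature times its change, for entropy. In electronic energy the barrier is 51.0 kcal/mol, in free energy 66.1 kcal/mol: this step's correction comes to +15.1 kcal/mol. +14.9 kcal/mol is the entropy term by itself: where two molecules moved and turned freely, one unit does so at the saddle point, and the rest has become vibration. 120 steps counted for the class: a median correction of +14.0 kcal/mol, four in five between +11.8 kcal/mol and +15.4 kcal/mol; this step's correction lies inside that range. To estimate a further step of this class, add 14.0 kcal/mol to its electronic barrier and expect to be within 2.2 kcal/mol, as for at least four in five counted steps. For this step the sum is 65.0 kcal/mol, the computed barrier 66.1 kcal/mol: a gap of 1.1 kcal/mol, inside the margin.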